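`CC(C)/[CH:8]=[S+:9]/[O-:4].CC[C:5](C)=[CH2:1]>>CC[C@:5]1(C)[C@H:8](C(C)C)[S:9][O:4][CH2:1]1`

`CC(C)/[CH:8]=[S+:9]/[O-:4].C[C:5](C(F)(F)F)=[CH2:1]>>CC(C)[C@H:8]1[S:9][O:4][CH2:1][C@@:5]1(C)C(F)(F)F`

The pair shown is made of two reactions of a single class: from left to right as drawn, a 1,3-dipolar cycloaddition of a sulfine (a thiocarbonyl oxide) to an alkene each time.

Notes to self. Same in both reactions: the sulfine on the left-hand side, with its isopropyl group on C8, a double bond between C8 and S9, a bond from S9 to O4, a formal positive charge on S9 and a formal negative charge on O4. Next to it on the left-hand side stands an alkene, also in both: a double bond between C5 and the methylene end C1, with a methyl group on C5. The right-hand side of each reaction is one molecule, a five-membered ring with the atoms C8, S9, O4, C1 and C5 in that order. It has two new bonds, C8-C5 and O4-C1. C8-S9 drops to a single bond, and C5-C1 drops to a single bond. Both formal charges are gone. The one group that is changed: the ethyl member has an ethyl group where the trifluoromethyl member has a trifluoromethyl group. On each side this group sits directly on C5, an atom whose bonds change: an alkene carbon on the left-hand side, a ring carbon bonded to C8 and C1 on the right-hand side.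

Right-hand side less left-hand side, taken between the separate, relaxed molecules of the two sides: that is either member's reaction energy; the structures of reactants and products were optimised once, in the gas phase, and both media use them; what is compared throughout is the electronic reaction energy at B3LYP-D3(BJ)/def2-SVP; which member has the lower, that is the more negative, reaction energy is said only for differences above 1.0 kcal/mol.

In the gas phase the ethyl member shows a reaction energy of -39.6 kcal/mol, the trifluoromethyl member one of -40.7 kcal/mol: a difference of 1.1 kcal/mol, and the trifluoromethyl member lies lower.

In a conductor-like polarizable continuum model of toluene the reaction energy of the ethyl member is -38.1 kcal/mol and that of the trifluoromethyl member -38.7 kcal/mol: a difference of 0.6 kcal/mol, too close to call.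

The difference, the trifluoromethyl member's reaction energy less the ethyl member's, is what a formal exchange would cost or give: the trifluoromethyl member's reaction forwards together with the ethyl member's backwards.

From the gas phase to the conductor-like model of toluene, +1.5 kcal/mol is the shift of the ethyl member's reaction energy and +2.0 kcal/mol that of the trifluoromethyl member's; with its sign, the difference is -1.1 kcal/mol before and -0.6 kcal/mol after the change, 0.5 kcal/mol apart.

The count for this class covers 480 pairs built from 376 reactions: a pair's difference changes by a median of 0.3 kcal/mol, against 1.8 kcal/mol for a reaction energy alone, both as sizes; in eight pairs out of ten the change is 0.5 kcal/mol or less; a lower member is named in the gas phase in 374 pairs; in the conductor-like model of toluene that member stays lower in 364, gives way in none, and the call is too close in 10; this pair was itself counted.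

If a further pair from the class is to be judged, the difference in the gas phase serves as the estimate in the conductor-like model of toluene, to within 0.5 kcal/mol eight times out of ten; the ranking is kept in 364 of 374 ranked pairs; for a single reaction energy the median shift is 1.8 kcal/mol, two times the difference's 0.3 kcal/mol or more; agreement between the two settings is counted; the accuracy of the continuum model is a separate matter.

In this pair the difference changes by 0.5 kcal/mol, within the rule's 0.5 kcal/mol; the ranking that can be given in the gas phase, with the trifluoromethyl member lower, is too close to call in the conductor-like model of toluene.

How often such an estimate holds was counted on some computed cases of the class; for further cases it may hold less often.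

A basis as small as def2-SVP describes oxidised sulfur poorly. The gas-phase reaction energies are better taken from ωB97M-V/def2-TZVP, which on the same geometries gives -31.3 kcal/mol for the ethyl member and -30.8 kcal/mol for the trifluoromethyl member. By those values the two reaction energies are too close to rank.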